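`CC(=O)[N-:8]/[N+:5](C)=[N:2]/C.CO[C:1](C)=[CH2:9]>>CO[C@:1]1(C)[N:2](C)[N:5](C)[N:8](C(C)=O)[CH2:9]1`

`CC(=O)[N-:8]/[N+:5](C)=[N:2]/C.C[C:1](CC#N)=[CH2:9]>>CC(=O)[N:8]1[N:5](C)[N:2](C)[C@@:1](C)(CC#N)[CH2:9]1`

Read from left to right, both reactions drawn here are of one class: each is a 1,3-dipolar cycloaddition of an azimine to an alkene.

The one change stands on the alkene: the methoxy group of the methoxy member is, in the cyanomethyl member, a cyanomethyl group, a methylene carbon carrying a cyano group. The rest of the two drawings is identical. The azimine partner is an open chain of three nitrogens. N2 carries a methyl group and is double-bonded to N5; N5 carries a methyl group and the formal plus charge; N8 carries an acetyl group and the formal minus charge. In each member the alkene has a bare methylene end, C9, double-bonded to C1, and C1 also carries a methyl group. In both reactions N2-C1 forms and N8-C9 forms. No bond breaks outright: N2-N5 drops to a single bond, and so does C1-C9. The changed group stands directly on C1, an atom that gains a bond. Each product is a saturated five-membered ring of C1, N2, N5, N8 and C9 with no formal charges left. Methyl groups stand on N2 and N5, the acetyl group stands on N8, and C9 is a ring methylene. C1 keeps its methyl group and the changed group.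

The geometries come from B3LYP-D3(BJ)/def2-SVP for both kinds of energy, the harmonic frequencies from the same level; the two barriers have the same kind of zero: the separated molecules; the numbers compared are barriers at B3LYP-D3(BJ)/def2-SVP in the gas phase; which barrier is the lower is said only for gaps over 1.0 kcal/mol; the zero-point-corrected energy is the electronic energy plus the zero-point energy of the harmonic vibrations.

For the methoxy member the barrier in electronic energy is 9.7 kcal/mol, for the cyanomethyl member it is 5.7 kcal/mol: the cyanomethyl member has the lower barrier, by 4.0 kcal/mol.

In the zero-point-corrected energy one finds a barrier of 11.1 kcal/mol for the methoxy member and of 7.4 kcal/mol for the cyanomethyl member; the cyanomethyl member's is the lower by 3.7 kcal/mol.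

The change from electronic energy to the zero-point-corrected energy moves the methoxy member's barrier by +1.4 kcal/mol and the cyanomethyl member's by +1.7 kcal/mol; taken as the cyanomethyl member's barrier less the methoxy member's, the gap is -4.0 kcal/mol in electronic energy and -3.7 kcal/mol in the zero-point-corrected energy, a move of 0.3 kcal/mol.

Over 189 counted pairs, made of 162 reactions of this class, a barrier's move has a median size of 1.7 kcal/mol, a gap's move one of 0.2 kcal/mol, and eight of ten gaps move by no more than 0.4 kcal/mol; where the gap is called in electronic energy, in 117 pairs, the order holds in the zero-point-corrected energy in 112, turns in none and is too close to call in 5; this pair is one of those counted.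

For a further pair of this class, the gap in the zero-point-corrected energy is usually found within 0.4 kcal/mol of the gap in electronic energy; a single barrier is another matter: its median move, 1.7 kcal/mol, is at least twice the gap's, 0.2 kcal/mol; the 0.4 kcal/mol comes from the spread of the gaps' moves and says nothing of the error of the harmonic treatment.

Here the gap moves by 0.3 kcal/mol, which is within the allowance of 0.4 kcal/mol; the pair's order holds: the cyanomethyl member has the lower barrier in electronic energy and in the zero-point-corrected energy.

How often such an estimate holds was counted on some computed cases of the class; for further cases it may hold less often.

Each member's transition state is the endo one; the exo paths are not compared here. Endo and exo go by the alkene's methyl group here, and not by the group that is varied. The electronic barriers are better taken from ωB97M-V/def2-TZVP, which on the same geometries gives 18.3 kcal/mol for the methoxy member and 13.6 kcal/mol for the cyanomethyl member.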